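`C[SiH2:5][CH2:9]/[CH:7]=[CH:1]/c1cccc(Cl)c1`

Si5-C1 and Si5-C9 are the two bonds at issue in `C[SiH2:5][CH2:9]/[CH:7]=[CH:1]/c1cccc(Cl)c1>>C[SiH2:5][C@@H:1](c1cccc(Cl)c1)[CH:7]=[CH2:9]`. The reactant is a silane whose silicon atom, Si5, carries one methyl group, two hydrogens and a three-carbon chain. That chain starts at the methylene carbon C9, which is joined to Si5, and continues to C7 and C1, a pair of carbons linked by a double bond drawn trans. C7 bears one hydrogen and lies between C9 and C1. C1 bears one hydrogen and a phenyl ring with a chlorine atom in the meta position relative to C1. In the step as drawn, Si5 passes from one end of the three-carbon chain to the other: the Si5-C9 bond breaks and the Si5-C1 bond forms in the same step. The C7-C1 bond drops to a single bond, and the C9-C7 bond rises to a double bond. New in the product are a terminal vinyl group, made up of C7 and the methylene end C9, and a stereocentre at C1, which now bears Si5, the chlorinated ring, C7 and one hydrogen.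

A card (the numbers of one class's reactions, counted together) of this reaction's class rests on 51 reactions that we have computed ourselves; each is, as drawn, a 1,3-silyl shift of an allylsilane; these reactions all start from an allylsilane with an (E) group at position 3 and one methyl group and two hydrogens on silicon. A barrier counts from the minimum at the reactant end of the path; all energies are electronic, at ωB97M-V/def2-TZVP//B3LYP-D3(BJ)/def2-SVP in the gas phase. The barriers on the card centre on a median of 47.5 kcal/mol and, for eight of ten, stay between 43.3 kcal/mol and 50.6 kcal/mol. As an estimate for a member left out, the median of the others has a mean absolute error of 2.5 kcal/mol; for 53% of the members it lies within two kcal/mol. Without this reaction in the count the card's median, its estimate, is 47.4 kcal/mol. This reaction's own calculation finds a barrier of 48.2 kcal/mol. Of the card's barriers eight in ten fill a range, and this one lies inside it. By 0.8 kcal/mol the estimate is too low: a miss smaller than the card's mean error, 2.5 kcal/mol. At the saddle point, for Si5-C1 the card's middle eight tenths run from 2.32 Å to 2.39 Å, the card's estimate is 2.36 Å, the calculated length 2.36 Å; for Si5-C9 the card's middle eight tenths run from 2.34 Å to 2.46 Å, the card's estimate is 2.41 Å, the calculated length 2.47 Å.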